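`CC(C)[N:6]=[N+:2]=[N-:1].CC/[CH:3]=[CH:7]/C=O`

Five atoms make up the ring in which the bonds change: N6, N2 and N1 of the azide, and C3 and C7 of the alkene. On the page the reaction is `CC(C)[N:6]=[N+:2]=[N-:1].CC/[CH:3]=[CH:7]/C=O>>CC[C@@H:3]1[N:6](C(C)C)[N:2]=[N:1][C@H:7]1C=O`. As drawn, from left to right, this step is a 1,3-dipolar cycloaddition of an azide to an alkene.

Take the two starting materials in turn. The azide is a chain of three nitrogens: N6 carries the isopropyl group, N2 stands in the middle with the formal plus charge, and N1 at the open end carries the formal minus charge. The alkene has two carbons joined by the double bond: C3 carries the ethyl group, and C7 carries the aldehyde group. In the drawn product N6 is bonded to C3 and N1 is bonded to C7, so the chain of three nitrogens and the two carbons close up into a ring. N6 keeps its isopropyl group there. Two bonds form, N6-C3 and N1-C7. C3-C7 drops to a single bond. N6-N2 drops to a single bond. N2 and N1 are joined by a double bond in the drawn product. C3 and C7 are drawn as stereocentres in the product.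

From here on, energies are given in electronic energy at B3LYP-D3(BJ)/def2-SVP in the gas phase and a barrier is counted from the complex of the two partners, unless something else is named. One more convention: by bond order is meant the Wiberg bond order in the IAO basis, by charge the IAO charge.

The atoms to watch are N6 with C3 and N1 with C7. 23% of the way along the stretch of the path in which the bonds change, the electronic energy at B3LYP-D3(BJ)/def2-SVP in the gas phase lies 11.3 kcal/mol above the complex of the two partners; N6-C3 measures 2.22 Å (bond order 0.19), N1-C7 measures 2.55 Å (0.10).

Where does the transition state lie? The transition state comes at 44% of the stretch of the path in which the bonds change.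

How far have the two forming bonds come at the transition state? The two forming bonds have made 36% of their change in bond order at the transition state, on average: by that measure (under 40% early, over 60% late) it is early; where it lies on the way, in per cent of the stretch, is another measure.

The transition state is s-cis: the carbonyl group on C7 has its oxygen on the same side of its bond to C7 as the double bond C3-C7.

How high is the barrier? The step carries a barrier that comes to 15.0 kcal/mol in electronic energy above the complex of the two partners at B3LYP-D3(BJ)/def2-SVP in the gas phase. Beside it stands a barrier that comes to 18.2 kcal/mol in electronic energy above the complex of the two partners at ωB97M-V/def2-TZVP//B3LYP-D3(BJ)/def2-SVP in the gas phase.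

The path runs in one stage.

Now back to N6-C3 and N1-C7. 98% of the way along the stretch of the path in which the bonds change, the electronic energy at B3LYP-D3(BJ)/def2-SVP in the gas phase lies 12.2 kcal/mol below the complex of the two partners; N6-C3 measures 1.51 Å (bond order 0.93), N1-C7 measures 1.61 Å (0.89).

The path goes on beyond the point at 98% of that stretch: the energy there is still 5.6 kcal/mol above the minimum at the product end of the path. The calculation gives a reaction energy of -17.8 kcal/mol in electronic energy between the minima at the two ends of the path at B3LYP-D3(BJ)/def2-SVP in the gas phase.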